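`C[Si:7](C)(C)[CH2:2][C:8](C1CC1)=[O:3]>>C[Si:7](C)(C)[O:3][C:8](C1CC1)=[CH2:2]`

`C[Si:7](C)(C)[CH2:2][C:8](C1OCCO1)=[O:3]>>C[Si:7](C)(C)[O:3][C:8](C1OCCO1)=[CH2:2]`

As drawn, from left to right, either reaction is a 1,3-shift of a silyl group from carbon to oxygen.

The single change between the two structures is the group on C8: a cyclopropyl group in the cyclopropyl member and a 1,3-dioxolan-2-yl group in the 1,3-dioxolan-2-yl member. The cyclopropyl group is a three-membered ring of carbon atoms. The 1,3-dioxolan-2-yl group is a five-membered ring of three carbon atoms and two oxygen atoms, attached through the carbon atom that lies between the two oxygen atoms. Each reactant is a ketone: C8 is the carbonyl carbon, doubly bonded to O3 and singly bonded to C2 and to the varied group. C2 is a methylene carbon that carries the trimethylsilyl group through Si7. In both members, Si7-O3 forms and Si7-C2 breaks. In the same step, C8-O3 drops to a single bond and C2-C8 rises to a double bond. C8 belongs to neither the forming nor the breaking bond, but it is bonded directly to O3 and to C2, the atoms at which those bonds change. The varied group therefore sits on the atom next to both. Each product is a silyl enol ether: the trimethylsilyl group stands on O3, and C2 is a methylene end doubly bonded to C8, which still carries the varied group.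

The kind of energy and the level stay the same throughout: electronic energy, at B3LYP-D3(BJ)/def2-SVP; the energies in both media rest on the geometries optimised in the gas phase; the zero of both barriers is the reactant at its lowest located minimum; no lower barrier is named where the two lie within 1.0 kcal/mol.

The cyclopropyl member's barrier stands at 34.1 kcal/mol and the 1,3-dioxolan-2-yl member's at 37.2 kcal/mol in the gas phase: the cyclopropyl member has the lower barrier, by 3.1 kcal/mol.

The barriers in a conductor-like polarizable continuum model of acetonitrile are 35.9 kcal/mol for the cyclopropyl member and 37.5 kcal/mol for the 1,3-dioxolan-2-yl member; the cyclopropyl member's is the lower by 1.6 kcal/mol.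

From the gas phase to the conductor-like model of acetonitrile the cyclopropyl member's barrier moves by +1.8 kcal/mol and the 1,3-dioxolan-2-yl member's by +0.3 kcal/mol; the gap, the 1,3-dioxolan-2-yl member's barrier less the cyclopropyl member's, goes from +3.1 kcal/mol to +1.6 kcal/mol: a move of 1.5 kcal/mol.

Among 196 counted pairs that 185 reactions of the class form, the same change of medium moves a barrier by 0.8 kcal/mol in the median and a pair's gap by 0.5 kcal/mol, sizes without sign; eight of ten gaps move by 0.9 kcal/mol or less; of the 127 pairs whose gap is called in the gas phase, the order in the conductor-like model of acetonitrile is the same in 114, the reverse in none and too close to call in 13; this pair is among those counted.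

Where a further pair of the class comes in, the gap in the conductor-like model of acetonitrile is estimated as the gap in the gas phase, plus or minus 0.9 kcal/mol in eight cases of ten; a barrier by itself moves by 0.8 kcal/mol in the median, more than a gap (0.5 kcal/mol) but less than twice as far; these numbers are on the change of medium alone, not on how true the continuum model is.

This pair's own move of the gap, 1.5 kcal/mol, lies beyond the 0.9 kcal/mol that covers eight cases of ten; the order of the two holds, with the cyclopropyl member the lower in the gas phase as in the conductor-like model of acetonitrile.

How often such an estimate holds was counted on some computed cases of the class; for further cases it may hold less often.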